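Three cyano groups sit on the reacting atoms in `N#C[C:4]1=[CH:1][CH:2]=[CH:3]C1.N#C[C:9]#[C:5]C#N>>N#C[C@@:4]12C[C@@H:3]([CH:2]=[CH:1]1)[C:5](C#N)=[C:9]2C#N`: one on C4 of the ring, and one on each of the alkyne carbons C5 and C9. As drawn, from left to right, this step is a Diels-Alder reaction with an alkyne as the dienophile.

The diene, `N#C[C:4]1=[CH:1][CH:2]=[CH:3]C1`, is a cyclopentadiene: a five-membered carbon ring with double bonds at C4-C1 and C2-C3, linked through the single bond C1-C2. An unlabelled methylene carbon closes the ring between C3 and C4 and appears in none of the bond changes. C4 bears the cyano group and no hydrogen, while C1, C2 and C3 each bear one hydrogen. The two ends of the diene therefore differ as drawn: C4 carries a cyano group and C3 a hydrogen.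

The alkyne, `N#C[C:9]#[C:5]C#N`, has the triple bond C9-C5 and bears a cyano group at each end, so its two reacting carbons carry the same group.

Two bonds form, C4-C9 and C3-C5, and no bond breaks. C4-C1 drops to a single bond, C2-C3 drops to a single bond, and C1-C2 rises to a double bond. C9-C5 goes from a triple bond to a double bond.

The product, `N#C[C@@:4]12C[C@@H:3]([CH:2]=[CH:1]1)[C:5](C#N)=[C:9]2C#N`, is bicyclic, and the methylene carbon now forms a one-atom bridge between the bridgeheads C3 and C4. C4 bears its cyano group and four single bonds, and C3 bears its hydrogen. C5 and C9 each bear a cyano group on their double bond, and C1 and C2 each bear a hydrogen on theirs.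

Electronic energies in the gas phase, barriers from the separated molecules; both levels on geometries from B3LYP-D3(BJ)/def2-SVP. From B3LYP-D3(BJ)/def2-SVP to ωB97M-V/def2-TZVP this step's barrier goes from 12.3 kcal/mol to 16.1 kcal/mol: by +3.8 kcal/mol. For that change the class's median is +5.5 kcal/mol over 78 steps computed alike; eight of ten lie between +3.9 kcal/mol and +7.8 kcal/mol; this step lies under the lower end of that span. Add the class's median to a barrier at B3LYP-D3(BJ)/def2-SVP: in eight of ten or more of these steps the sum lay within 2.3 kcal/mol of the barrier at ωB97M-V/def2-TZVP; on a next step of the class allow for as much. This step's own sum, 17.8 kcal/mol, misses its barrier at ωB97M-V/def2-TZVP by 1.7 kcal/mol: within the allowance; the allowance is the longer of the span's two sides, so a step beyond the span's nearer end can still lie within the allowance; without the median added the miss is 3.8 kcal/mol; this step is one of the 78 steps counted.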